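What has to happen to the bonds to take the left structure to the right one in `C[C:9](=O)[N:5](C)/[CH:7]=[N:1]/c1ccoc1>>C[C:9](=O)[N:1](c1ccoc1)/[CH:7]=[N:5]/C`?

The bond to be made is C9-N1, and the bond to be broken is C9-N5. As drawn, from left to right, this step is a 1,3-shift of an acyl group between the two nitrogens of an amidine.

Start with the reactant and read it atom by atom. C9 is the carbonyl carbon of an acetyl group: it carries a methyl group and a doubly bonded oxygen, and its third neighbour is N5. N5 has three single bonds, to C9, to a methyl group and to C7. C7 carries one hydrogen and stands between the two nitrogens, with a single bond to N5 and a double bond to N1. N1 has two neighbours, C7 and a carbon of a furan ring. That ring has five members, four carbons and one oxygen, and the ring carbon attached to the nitrogen has no bond to the ring oxygen.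

In the reactant, C9 and N1 are three bonds apart, along the chain through N5 and C7. Two further bonds change beside the pair already named: N5-C7 rises to a double bond, and C7-N1 drops to a single bond. The methyl group on C9, the carbonyl oxygen, the methyl group on N5, the hydrogen on C7 and the furan ring stand unchanged on both sides of the arrow.

The product is an isomer of the reactant. Its N1 now bears three groups, the acetyl group through C9, the furan ring and C7, while its N5 bears the methyl group and a double bond to C7.

Counted from the reactant at its lowest located minimum; in this class one molecule passes through the saddle point; all at B3LYP-D3(BJ)/def2-SVP, geometries and harmonic frequencies too, as an ideal gas at 298.15 K and 1 atm. From electronic to Gibbs free energy a barrier adds three changes: zero-point energy, thermal enthalpy, and entropy times minus the temperature. A correction of -2.0 kcal/mol leads from 41.1 kcal/mol in electronic energy to 39.1 kcal/mol in free energy. Over 59 counted reactions of the class: a median of -1.3 kcal/mol, -2.1 kcal/mol to -0.5 kcal/mol for four in five; here it lies inside that range. Taking 1.3 kcal/mol off the electronic barrier of each of these reactions gave the one in free energy to within 0.8 kcal/mol in at least four cases in five: the margin to keep. Here: 39.8 kcal/mol with the median correction, 39.1 kcal/mol by the calculation: 0.7 kcal/mol apart, inside the margin.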